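What path does the step `CC[B:5](CC)[CH2:4]/[CH:3]=[CH:2]/C>>CC[B:5](CC)[C@@H:2](C)[CH:3]=[CH2:4]` take, and how high is its barrier?

On the left of the arrow, boron B5 carries two ethyl groups and sits on the methylene carbon C4. C4 is joined to C3, C3 is double-bonded to C2, and C2 bears a methyl group and a hydrogen. On the right, B5 keeps both ethyl groups and sits on C2, next to that methyl group, while C3 and C4 now form a terminal double bond. B5-C2 forms and B5-C4 breaks. C4-C3 rises to a double bond, and C3-C2 drops to a single bond.

The step drawn here, read from left to right, is a 1,3-borotropic shift of an allylboron compound.

From these structures the forecaster reasoned that the empty p orbital on boron would let B5 slide across the three-carbon chain. The step was expected to run in one concerted stage, with a single transition state. The forecaster reasoned that the internal alkene of the reactant would be the more stable, so the product should lie a little above the reactant. The forecaster concluded that the transition state should then be late. The forecaster expected B5-C4 to change before B5-C2, since leaving C4 should cost little and the methyl group on C2 should delay the new bond. The forecaster expected that energy gap to nudge the barrier upward a little.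

Two conventions apply to the calculation from here on. The setting, unless another is named: electronic energy, B3LYP-D3(BJ)/def2-SVP, the gas phase, with a barrier measured from the minimum at the reactant end of the path. The bond orders are of Wiberg's kind, in the IAO basis and the charges are IAO charges.

The atom to watch along the path is B5, and for its two bonds the point at 24% of the stretch of the path in which the bonds change has an electronic energy at B3LYP-D3(BJ)/def2-SVP in the gas phase of 6.1 kcal/mol above the minimum at the reactant end of the path, with 2.44 Å for B5-C2 (bond order 0.19), 1.60 Å for B5-C4 (0.91).

Where does the transition state lie? 65% of the stretch of the path in which the bonds change lies before the transition state. On the position of this saddle point, the blind forecast that the transition state would be late does not hold: at the transition state the two forming and breaking bonds stand, on average, at 59% of their change in bond order; under 40% counts as early and over 60% as late, so it is central; the per cent of the stretch measures something else, the place on the way.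

How high is the climb? The calculation gives a barrier that comes to 11.0 kcal/mol in electronic energy above the minimum at the reactant end of the path at ωB97M-V/def2-TZVP//B3LYP-D3(BJ)/def2-SVP in the gas phase. Beside it stands a barrier that comes to 13.6 kcal/mol in electronic energy above the minimum at the reactant end of the path at B3LYP-D3(BJ)/def2-SVP in the gas phase. The blind forecast of 16.0 kcal/mol for the barrier in electronic energy above the minimum at the reactant end of the path at B3LYP-D3(BJ)/def2-SVP in the gas phase was 2.4 kcal/mol too high.

Do B5-C2 and B5-C4 change together or one after the other? The blind forecast that B5-C4 would change before B5-C2 along the path has the numbers leaning against it: they put B5-C2 ahead, though not by enough on every measure for a firm call. Bond by bond, B5-C2 has made half of its change by 54% of the stretch of the path in which the bonds change, and B5-C4 has made half of its change by 65% of that stretch.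

How many stages does the path run through? The blind forecast that the path would run in one stage does not hold: the path runs in two stages through a single transition state, with no minimum between them.

Back at B5 and its two bonds, the point at 75% of the stretch of the path in which the bonds change has an electronic energy at B3LYP-D3(BJ)/def2-SVP in the gas phase of 12.5 kcal/mol above the minimum at the reactant end of the path, with 1.66 Å for B5-C2 (bond order 0.79), 2.15 Å for B5-C4 (0.35). From the point at 75% of that stretch the energy has 8.9 kcal/mol yet to fall to the minimum at the product end of the path. The step shows a reaction energy that comes to 3.6 kcal/mol in electronic energy between the minima at the two ends of the path at B3LYP-D3(BJ)/def2-SVP in the gas phase.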